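A: On seeing `c1cc(F)[c:3]([cH:1][c:9]1N(Cc1ccccc1)Cc1ccccc1)-c1nc2ncccc2o1.[CH3:4]>>[C@@H:1]1([C:9](=CC=C(F)[C:3]1c1nc2ncccc2o1)N(Cc1ccccc1)Cc1ccccc1)[CH3:4]`, the forecaster thought at once of C1, an unsubstituted ring position.

In kind, the step is an attack of a small carbon radical on a carbon of a six-membered aromatic ring.

B: What did the forecaster make of that carbon?

A: The forecaster reasoned that C1 would turn tetrahedral and give a cyclohexadienyl radical. It reasoned that the ring would pay a price, but that the new sigma bond would repay it. The forecaster expected an exothermic step.

B: And the substituents around the ring?

A: The forecaster argued that the heteroaryl group on C3 should delocalise the developing radical. It expected that group to lower the barrier relative to plain benzene. The forecaster thought the amino group on C9 would help only a little. It assumed the fluorine would have a small effect. The forecaster judged the cost of the neighbouring groups to be minor, since the methyl radical is small.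

B: How did it get from an electronic barrier to a free energy barrier?

A: The forecaster reasoned that bimolecular association would lose translational and rotational entropy. It expected that loss to add a large share on top of the electronic barrier.

B: And the forming bond?

A: The forecaster pictured an early transition state. It expected the forming C1-C4 bond to be long there.

B: Now the calculation. What stands behind its energies?

A: For the energies, gas-phase free energy (1 atm, 298 K, Grimme's treatment of low modes) is meant, counted from the separate molecules. Both geometries and energies are those of the neural network potential OrbMol v2.

B: How high is the step?

A: The calculation gives the step a 15.8 kcal/mol barrier. The blind guess of 14.5 kcal/mol for the barrier lies 1.3 kcal/mol under the calculated value. A single initial conformer stands behind the barrier.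

B: And the balance between the two sides?

A: The step comes with a reaction energy of -10.1 kcal/mol, between the separate, relaxed molecules of both sides.

B: What do the two ring bonds at C1 look like?

A: The computed ring has a C1-C3 distance of 1.40 Å at the start of the path and C9-C1 at 1.39 Å at the start of the path. Next come C1-C3 at 1.41 Å in the transition structure and C9-C1 at 1.42 Å in the transition structure. The third pair is C1-C3 at 1.51 Å at the path's end and C9-C1 at 1.51 Å at the product end of the path.

B: And the new bond to the methyl carbon?

A: The optimised structure has a C1-C4 length of 1.55 Å at the end of the path. Set beside it stands C1-C4 at 2.28 Å in the transition state. The forecast of 2.31 Å for C1-C4 is 0.03 Å longer than the calculated value. The potential aims to copy ωB97M-V in def2-TZVPD. One shift fitted to DFT on like steps raised the energy of the separated reactants by four tenths of a kcal/mol.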